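In `Cl[Si:4]Cl.CC[SiH3:1]>>CC[SiH2:1][SiH:4](Cl)Cl`, two bonds have to form, Si4-Si1 and Si4-H1, and one has to break, Si1-H1. Si4 carries no hydrogen on the left of the arrow and carries the former H1 on the right, while Si1 keeps its ethyl group on both sides. As drawn, from left to right, this step is an insertion of a silylene into the Si-H bond of a hydrosilane. The silylene in this step bears two chlorine atoms on its silicon.

The geometries come from one level: the saddle point and the minima on both sides were optimised at B3LYP-D3(BJ)/def2-SVP in the gas phase, and each further level in this discussion is a single point on those geometries. How high does the saddle point stand above the separated molecules? How far does that number differ when the level changes and the geometries stay as they are? And what separates the two sides of the arrow in energy? Unless the sentence names something else, read every energy as electronic energy at B3LYP-D3(BJ)/def2-SVP in the gas phase and every barrier as measured from the separated molecules.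

The shifts come first, each counted from the geometry's own level. In the series of levels, taken by the names of their functionals, going from B3LYP-D3(BJ)/def2-SVP to B3LYP/6-31G(d)//B3LYP-D3(BJ)/def2-SVP, in electronic energy in the gas phase, raises the barrier, counted from the separated molecules, by 5.7 kcal/mol. Next in that series, going from B3LYP-D3(BJ)/def2-SVP to M06-2X/6-311+G(d,p)//B3LYP-D3(BJ)/def2-SVP, in electronic energy in the gas phase, moves the barrier, counted from the separated molecules, by 0.7 kcal/mol: the two values count as about the same. Then come two levels whose names begin alike. With the first of these, going from B3LYP-D3(BJ)/def2-SVP to ωB97M-V/def2-TZVP//B3LYP-D3(BJ)/def2-SVP, in electronic energy in the gas phase, moves the barrier, counted from the separated molecules, by 0.5 kcal/mol: the two values count as about the same. With the second, going from B3LYP-D3(BJ)/def2-SVP to ωB97X-D/def2-TZVP//B3LYP-D3(BJ)/def2-SVP, in electronic energy in the gas phase, lowers the barrier, counted from the separated molecules, by 2.0 kcal/mol.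

Turning to the height of the saddle point itself, the barrier in electronic energy above the separated molecules in the gas phase, always with the saddle point and the minima on both sides as optimised at B3LYP-D3(BJ)/def2-SVP, comes to 17.0 kcal/mol at B3LYP-D3(BJ)/def2-SVP, 22.7 kcal/mol at B3LYP/6-31G(d), 16.3 kcal/mol at M06-2X/6-311+G(d,p), 16.5 kcal/mol at ωB97M-V/def2-TZVP and 15.0 kcal/mol at ωB97X-D/def2-TZVP.

What remains is the energy between the two sides of the arrow, with Si4-Si1 and Si4-H1 present on the right and Si1-H1 present on the left. The calculation assigns the step a -35.3 kcal/mol reaction energy in electronic energy between the separate, relaxed molecules of the two sides at B3LYP-D3(BJ)/def2-SVP in the gas phase. In the order used for the barriers, there stands a -28.1 kcal/mol reaction energy in electronic energy between the separate, relaxed molecules of the two sides at B3LYP/6-31G(d)//B3LYP-D3(BJ)/def2-SVP in the gas phase. Next comes a -34.8 kcal/mol reaction energy in electronic energy between the separate, relaxed molecules of the two sides at M06-2X/6-311+G(d,p)//B3LYP-D3(BJ)/def2-SVP in the gas phase. The following entry is a -32.5 kcal/mol reaction energy in electronic energy between the separate, relaxed molecules of the two sides at ωB97M-V/def2-TZVP//B3LYP-D3(BJ)/def2-SVP in the gas phase. The series closes with a -36.2 kcal/mol reaction energy in electronic energy between the separate, relaxed molecules of the two sides at ωB97X-D/def2-TZVP//B3LYP-D3(BJ)/def2-SVP in the gas phase.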